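Two molecules, one set of bonds, two names for the way they meet. Both paths start from the same pair: the diene `CS(=O)(=O)[C:4]([CH:7]=[CH2:2])=[CH2:3]` and the dienophile `O=C1NC(=O)[CH:1]=[CH:6]1`. I read the diene. Four carbons stand in a row, C2, C7, C4 and C3, with double bonds at C2-C7 and C4-C3. C2 and C3 are its two methylene ends, and C4 carries the methylsulfonyl group. Now the dienophile. It is a five-membered ring with a nitrogen between two carbonyl groups, and its double bond is C6-C1. As drawn, it reads alike from both ends.

The reaction as drawn is `CS(=O)(=O)[C:4]([CH:7]=[CH2:2])=[CH2:3].O=C1NC(=O)[CH:1]=[CH:6]1>>CS(=O)(=O)[C:4]1=[CH:7][CH2:2][C@H:6]2C(=O)NC(=O)[C@H:1]2[CH2:3]1`. Two bonds form: C2-C6 and C3-C1. I go through the rest on the drawing. C2-C7 drops to a single bond. C4-C3 drops to a single bond. C6-C1 drops to a single bond. C7-C4 rises to a double bond. A new six-membered ring closes onto the old five-membered one, and C6 and C1 belong to both rings. The methylsulfonyl group stays on C4.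

Both paths make these same bonds and end at `CS(=O)(=O)[C:4]1=[CH:7][CH2:2][C@H:6]2C(=O)NC(=O)[C@H:1]2[CH2:3]1`. What differs is the name. On the exo path, the rest of the dienophile's ring, the ring that holds C6 and C1, points away from the diene's two inner carbons, C7 and C4. On the endo path it points towards them. In both transition states the reacting atoms form a ring of six atoms.

I put down what is open. Do the two new bonds close evenly on each path? How high is each barrier? What sets the two transition states apart? I take the paths one at a time.

I need a yardstick for progress along a bond. Bond orders are Wiberg bond orders in the IAO basis, at B3LYP-D3(BJ)/def2-SVP.

I start with endo. The optimised structure has C2-C6 at 2.26 Å and C3-C1 at 2.27 Å at the endo transition state. How do the two new bonds compare there? At the endo transition state, C2-C6 and C3-C1 are about equally far along.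

Now exo. The saddle point of this path shows C2-C6 at 2.36 Å and C3-C1 at 2.24 Å at the exo transition state. Within this one structure, C3-C1 at the exo transition state, 2.24 Å, is shorter than C2-C6, 2.36 Å. Where do the two saddle points sit along their paths? The transition state is early in both paths.

I turn to the energies and fix the convention. The setting, unless another is named: electronic energy, ωB97M-V/def2-TZVP//B3LYP-D3(BJ)/def2-SVP, the gas phase; a barrier is measured from the separated molecules. What does the finished ring give each path? The reaction energy in electronic energy between the separate, relaxed molecules of the two sides at ωB97M-V/def2-TZVP//B3LYP-D3(BJ)/def2-SVP in the gas phase on the endo path, -54.8 kcal/mol, and that on the exo path, -54.8 kcal/mol, are about the same.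

Next come the barriers, the question I left open. Going from the endo path to the exo path raises the barrier in electronic energy above the separated molecules at ωB97M-V/def2-TZVP//B3LYP-D3(BJ)/def2-SVP in the gas phase by 1.1 kcal/mol, from 11.5 kcal/mol to 12.6 kcal/mol. For this pair, the endo path is favoured over the exo path, of the paths computed. One further pair of barriers belongs beside these: the barrier in electronic energy above the separated molecules at B3LYP-D3(BJ)/def2-SVP in the gas phase on the endo path, 3.7 kcal/mol, is lower than that on the exo path, 6.1 kcal/mol.

What sets the two saddle points apart? I go back to the structures. Some things are shared: the two paths are about the same in the C3-C1 distance, the share of its change in bond order that C2-C6 has made and the share of its change in bond order that C3-C1 has made, all at the transition state. The bond to look at next is C2-C6. Side by side, C2-C6 at the endo transition state, 2.26 Å, is shorter than that bond at the exo transition state, 2.36 Å.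

Does the barrier go with the C2-C6 distance at the transition state?

In this pair the lower barrier in electronic energy above the separated molecules at ωB97M-V/def2-TZVP//B3LYP-D3(BJ)/def2-SVP in the gas phase goes with the shorter C2-C6 distance at the transition state.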